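`C[C@H]1[C@H](C(F)(F)F)[C@@H:3]2[CH:6]=[CH:8][C@H:4]1[C:2](=O)[O:5]2`

The trifluoromethyl group stands on the saturated ring carbon joined to C3, and the methyl group stands on the saturated ring carbon joined to C4. Neither group stands on a reacting atom. C3 carries the ring oxygen O5, and C4 carries the carbonyl carbon C2. Three bridges join C3 and C4: the two saturated carbons, the ester group with C2 and O5, and the alkene carbons C6 and C8. The step as drawn is `C[C@H]1[C@H](C(F)(F)F)[C@@H:3]2[CH:6]=[CH:8][C@H:4]1[C:2](=O)[O:5]2>>O=[C:2]=[O:5].C[C@H]1[C@H](C(F)(F)F)[CH:3]=[CH:6][CH:8]=[CH:4]1`. The step drawn here, read from left to right, is a retro-Diels-Alder loss of carbon dioxide from the bicyclic adduct of a 2-pyrone and an alkene. The drawn structures show that C4-C2 and C3-O5 break. C8-C6 drops to a single bond, while C6-C3 and C4-C8 rise to double bonds, and O5-C2 rises to a double bond in the departing carbon dioxide.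

The forecaster reasoned that positive charge would drift toward C3 as C3-O5 lengthened. The trifluoromethyl group should then slightly disfavour the transition state and nudge the barrier upward. The methyl group was thought to be roughly neutral. The forecaster reasoned that the conjugated diene and the stable carbon dioxide molecule would drive the step, and that the loss of two sigma bonds would stand against them. The forecaster guessed one value for the barrier from this balance, and it expected a clearly negative reaction energy.

What follows is electronic energy at ωB97M-V/def2-TZVP on geometries from B3LYP-D3(BJ)/def2-SVP in the gas phase, with each barrier counted from the reactant at its lowest located minimum, wherever nothing else is named. For the saddle point of this step, the calculation finds a barrier of 39.1 kcal/mol at ωB97M-V/def2-TZVP//B3LYP-D3(BJ)/def2-SVP in the gas phase, in electronic energy, above the reactant at its lowest located minimum. The blind forecast of 30.0 kcal/mol for the barrier in electronic energy above the reactant at its lowest located minimum at ωB97M-V/def2-TZVP//B3LYP-D3(BJ)/def2-SVP in the gas phase was 9.1 kcal/mol too low.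

Bringing in the vibrations, the saddle point stands at a barrier of 36.6 kcal/mol at ωB97M-V/def2-TZVP//B3LYP-D3(BJ)/def2-SVP in the gas phase, in electronic energy with zero-point energy, above the reactant at its lowest located minimum. The next kind of energy along this line yields a barrier of 37.0 kcal/mol at ωB97M-V/def2-TZVP//B3LYP-D3(BJ)/def2-SVP in the gas phase, in enthalpy, above the reactant at its lowest located minimum. Passing to free energy gives a barrier of 36.1 kcal/mol at ωB97M-V/def2-TZVP//B3LYP-D3(BJ)/def2-SVP in the gas phase, in free energy (harmonic, 1 atm), above the reactant at its lowest located minimum. The treatment of low modes after Grimme gives each vibration an entropy between that of a harmonic oscillator and that of a free rotor, closer to the rotor the softer the vibration, while zero-point energy and enthalpy stay harmonic. This treatment gives a barrier of 36.2 kcal/mol at ωB97M-V/def2-TZVP//B3LYP-D3(BJ)/def2-SVP in the gas phase, in free energy (low modes after Grimme, 1 atm), above the reactant at its lowest located minimum. With the other standard state, the harmonic count comes to a barrier of 36.1 kcal/mol at ωB97M-V/def2-TZVP//B3LYP-D3(BJ)/def2-SVP in the gas phase, in free energy (harmonic, 1 M), above the reactant at its lowest located minimum. The count after Grimme comes to a barrier of 36.2 kcal/mol at ωB97M-V/def2-TZVP//B3LYP-D3(BJ)/def2-SVP in the gas phase, in free energy (low modes after Grimme, 1 M), above the reactant at its lowest located minimum.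

The starting point of the count is a choice of its own. Back in electronic energy, the path itself has a barrier of 39.1 kcal/mol at ωB97M-V/def2-TZVP//B3LYP-D3(BJ)/def2-SVP in the gas phase, in electronic energy, above the minimum at the reactant end of the path.

Now for where the step leads. The path ends at a reaction energy of -4.7 kcal/mol at ωB97M-V/def2-TZVP//B3LYP-D3(BJ)/def2-SVP in the gas phase, in electronic energy, between the minima at the two ends of the path. The geometry calculation has a reaction energy of -7.8 kcal/mol at B3LYP-D3(BJ)/def2-SVP in the gas phase, in electronic energy, between the minima at the two ends of the path. The products have a reaction energy of -0.9 kcal/mol at ωB97M-V/def2-TZVP//B3LYP-D3(BJ)/def2-SVP in the gas phase, in electronic energy, between the separate, relaxed molecules of the two sides. The blind forecast of -14.0 kcal/mol for the reaction energy in electronic energy between the separate, relaxed molecules of the two sides at ωB97M-V/def2-TZVP//B3LYP-D3(BJ)/def2-SVP in the gas phase was 13.1 kcal/mol too low.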